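`N#CC[C:8](=[CH2:1])[N-:4][N+:7]#[C:5]c1ccccc1>>N#CC[C:8]1=[N:4][N:7]=[C:5](c2ccccc2)[CH2:1]1`

`c1ccc([C:5]#[N+:7][N-:4][C:8](c2cccnc2)=[CH2:1])cc1>>c1ccc([C:5]2=[N:7][N:4]=[C:8](c3cccnc3)[CH2:1]2)cc1`

As drawn, from left to right, either reaction is a 1,5-electrocyclisation of an N-vinyl nitrile imine.

The single change between the two structures is the group on C8: the cyanomethyl member carries there a methylene carbon bearing a cyano group, and the 3-pyridyl member a pyridine ring, joined through a carbon separated from the ring nitrogen by one further carbon. The rest of the two molecules is alike. Each is an open chain: the methylene end C1 is double-bonded to C8, C8 is bonded to N4, N4 to N7, and N7 is triple-bonded to C5, which bears a phenyl ring. N4 carries a formal negative charge and N7 a formal positive charge.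

In both reactions one bond forms, C5-C1, and it closes the chain. As drawn, no bond breaks. C8-C1 drops to a single bond, N4-C8 rises to a double bond, and C5-N7, triple in the reactant, is double in the product.

The changed group sits directly on C8, an atom that forms no new bond, though its bonds to C1 and N4 both change in drawn order. C8 stands next to C1, one end of the new bond.

Each product is a neutral five-membered ring of C1, C5, N7, N4 and C8, with its two nitrogen atoms adjacent. C1 is a methylene carbon between C5 and C8, and the varied group stands on C8 outside the ring.

The two barriers have one kind of zero: the reactant at its lowest located minimum; all barriers here are electronic energies from one level, B3LYP-D3(BJ)/def2-SVP; no lower barrier is named where the two lie within 1.0 kcal/mol; no structure is optimised anew in the solvent model: the geometries are the gas-phase ones.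

The barriers in the gas phase are 18.2 kcal/mol for the cyanomethyl member and 16.0 kcal/mol for the 3-pyridyl member; the 3-pyridyl member's is the lower by 2.2 kcal/mol.

For the cyanomethyl member the barrier in a conductor-like polarizable continuum model of toluene is 18.1 kcal/mol, for the 3-pyridyl member it is 16.0 kcal/mol; the gap is 2.1 kcal/mol, and the lower barrier is the 3-pyridyl member's.

With the change of medium the cyanomethyl member's barrier moves by -0.1 kcal/mol and the 3-pyridyl member's by 0.0 kcal/mol; the gap between the two, counted as the 3-pyridyl member's barrier less the cyanomethyl member's, changes from -2.2 kcal/mol to -2.1 kcal/mol, by 0.1 kcal/mol.

Taking the counted pairs of the class together, 86 pairs of 59 reactions, barriers move by 0.3 kcal/mol in the median, gaps by 0.2 kcal/mol, each taken without its sign; in eight of ten pairs the gap moves by 0.4 kcal/mol at most; of the 41 pairs whose gap is called in the gas phase, the order is kept in the conductor-like model of toluene by 32, turned round by none and too close to call for 9; the count holds this pair too.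

When a further pair of the class is taken up, carry the gap over from the gas phase to the conductor-like model of toluene unchanged and allow 0.4 kcal/mol, which covers eight cases of ten; the barriers themselves move somewhat further: 0.3 kcal/mol in the median against 0.2 kcal/mol, less than twice as far; what is counted is how the change of medium carries through a pair, not the error of the continuum model.

The gap of this pair moves by 0.1 kcal/mol, which lies within the 0.4 kcal/mol of eight in ten; the order of the two holds, with the 3-pyridyl member the lower in the gas phase as in the conductor-like model of toluene.

How often such an estimate holds was counted on some computed cases of the class; for further cases it may hold less often.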